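Which bonds change in `CC[C:9]#[N+:1][CH2-:7].C[N:2]=[CH2:6]>>CC[C:9]1=[N:1][CH2:7][N:2](C)[CH2:6]1`, and what barrier does the calculation give for this step?

The two bonds to make are C9-C6 and C7-N2, and C6-N2 drops to a single bond. As drawn, from left to right, this step is a 1,3-dipolar cycloaddition of a nitrile ylide to an imine. The nitrile ylide is `[CH2-:7][N+:1]#[C:9]CC`: C9 carries an ethyl group and a triple bond to N1, which bears the positive formal charge, and N1 is joined to C7, a methylene carbon with the negative formal charge. The imine is `[CH2:6]=[N:2]C`: C6 is a methylene carbon doubly bonded to N2, and N2 carries a methyl group. The product `CC[C:9]1=[N:1][CH2:7][N:2](C)[CH2:6]1` is a five-membered ring with no formal charges: C9 now bears the ethyl group, C6 and a double bond to N1, while N2 bears C6, C7 and its methyl group.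

Both barriers are electronic energies in the gas phase, counted from the separated molecules, on geometries from B3LYP-D3(BJ)/def2-SVP. From M06-2X/def2-TZVP to ωB97M-V/def2-TZVP this step's barrier goes from 5.4 kcal/mol to 5.0 kcal/mol: by -0.4 kcal/mol. Among the 30 steps of its class computed alike the median move is -0.4 kcal/mol; between -0.7 kcal/mol and -0.1 kcal/mol lie eight of ten: this step lies inside that span. What carries over to a next step computed alike is the barrier at M06-2X/def2-TZVP plus the class's median, with an allowance of 0.3 kcal/mol, as an estimate of the barrier at ωB97M-V/def2-TZVP: the sum lay that near in eight of ten or more of the steps counted. Taken as it is, this step's barrier at M06-2X/def2-TZVP misses the one at ωB97M-V/def2-TZVP by 0.4 kcal/mol; adding the median gives 5.0 kcal/mol and leaves 0.0 kcal/mol: within the allowance. This step is itself among the 30 steps counted.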